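What happens to the bonds in the step `C[C:1](=[O:5])[CH:8]=[C:7]=[O:2].CS[C:6]#[CH:10]>>CS[c:6]1[o:5][c:1](C)[cH:8][c:7](=[O:2])[cH:10]1`, and what is its barrier in two kinds of calculation? As drawn, from left to right, this step is a [4+2] cycloaddition of an alpha-oxoketene with an alkyne to a 4H-pyran-4-one.

The bonds to be made are O5-C6 and C7-C10. No bond breaks outright: every other change is a change of bond order. In `C[C:1](=[O:5])[CH:8]=[C:7]=[O:2]` the chain C1, C8, C7 carries an oxygen at each end. C1 is a ketone carbon with a methyl group and the double-bonded O5; C7 is the ketene carbon, double-bonded to both C8 and O2; and C8, between them, bears one hydrogen. In `CS[C:6]#[CH:10]` the triple bond C6-C10 has the methylthio group on C6, attached through sulfur, and one hydrogen on C10. The four atoms O5, C1, C8 and C7 form the unit that offers its two ends, O5 and C7, to the alkyne. O5 meets the sulfur-bearing carbon C6, and C7 meets the hydrogen-bearing carbon C10. Within the unit, O5-C1 drops to a single bond, C1-C8 rises to a double bond and C8-C7 drops to a single bond. C6-C10, a triple bond in the alkyne, is a double bond in the product. C7-O2 is drawn as a double bond on both sides. The methyl group and the methylthio group each stay on their carbon. The product `CS[c:6]1[cH:10][c:7](=[O:2])[cH:8][c:1](C)[o:5]1` holds a new six-membered ring of O5 and five carbons. O5 now links C1 and C6; C1 bears the methyl group, C6 the methylthio group, C7 the carbonyl oxygen O2, and C8 and C10 one hydrogen each.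

The geometries come from B3LYP-D3(BJ)/def2-SVP; the barriers, electronic energies in the gas phase, count from the separated molecules. Between B3LYP-D3(BJ)/def2-SVP and ωB97M-V/def2-TZVP this step's barrier moves by +8.3 kcal/mol: from 5.4 kcal/mol to 13.7 kcal/mol. Eight of ten of the 47 steps of its class computed alike show a move between +6.1 kcal/mol and +8.3 kcal/mol, with a median of +7.3 kcal/mol: this step lies at the upper edge of that span. What to allow for on a next step of this class computed alike: 1.2 kcal/mol around the barrier at B3LYP-D3(BJ)/def2-SVP with the class's median added, as in eight of ten or more of these steps. For this step too the sum came within the allowance: 12.7 kcal/mol, 1.0 kcal/mol from its barrier at ωB97M-V/def2-TZVP.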